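The reaction as drawn for the acetoxy member is `CC(=O)Oc1cc(C)[c:4]([N:2]=[N+:7]=[N-:1])[n:6]c1>>CC(=O)Oc1cc(C)[c:4]2[n:6](c1)[n:1][n:7][n:2]2`. On C4 sits the azide chain of N2, N7 and N1. Next to C4 stands the ring nitrogen N6, and the ring carbon on the other side of C4 bears a methyl group. The one bond drawn as forming is N6-N1, between the ring nitrogen and the azide end, and it closes the new ring. C4-N2 rises to a double bond and N2-N7 drops to a single bond as drawn. The drawn product carries a five-membered ring fused to the pyridine.

The pair compares the acetoxy member, `CC(=O)Oc1c[n:6][c:4]([N:2]=[N+:7]=[N-:1])c(C)c1`, with the ethoxy member, `CCOc1c[n:6][c:4]([N:2]=[N+:7]=[N-:1])c(C)c1`. The one change lies in the group on the ring oxygen, and that oxygen stands on the ring carbon para to C4 and meta to N6. No bond at that carbon or at the oxygen changes as drawn.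

From these structures the forecaster reasoned that any difference would have to travel through the pyridine ring. It reasoned that a group pushing electron density into the ring should ease the attack of N6. The forecaster thought the ethoxy oxygen would push its lone pair into the ring. It expected the acetoxy oxygen to have that lone pair partly tied into the ester carbonyl and the whole group to pull inductively. The forecaster judged that the inductive difference would dominate at N6 from the meta position. The forecaster concluded that the ethoxy member would have the lower barrier by a small margin.

Unless the sentence names something else, read every energy as electronic energy at ωB97M-V/def2-TZVP on geometries from B3LYP-D3(BJ)/def2-SVP in the gas phase and every barrier as measured from the reactant at its lowest located minimum. The blind forecast that the ethoxy member would have the lower barrier does not hold: the barrier in electronic energy above the reactant at its lowest located minimum at ωB97M-V/def2-TZVP//B3LYP-D3(BJ)/def2-SVP in the gas phase for the ethoxy member, 20.8 kcal/mol, is higher than that for the acetoxy member, 19.7 kcal/mol. In the calculation, the barrier in electronic energy above the reactant at its lowest located minimum at ωB97M-V/def2-TZVP//B3LYP-D3(BJ)/def2-SVP in the gas phase of the ethoxy member lies 1.1 kcal/mol above that of the acetoxy member. On the size of that gap, the blind forecast of 0.7 kcal/mol for the gap by which the ethoxy member would lie below the other, both barriers taken in electronic energy above the reactant at its lowest located minimum at ωB97M-V/def2-TZVP//B3LYP-D3(BJ)/def2-SVP in the gas phase, came out 1.8 kcal/mol too large.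

Now the transition state of each member. The bond to ask about is N6-N1, whose two ends are the ring nitrogen and the azide end. Bond orders are Wiberg bond orders in the IAO basis and charges are IAO charges, at B3LYP-D3(BJ)/def2-SVP. At those two atoms, the two members are about the same in the charge on N6 and the charge on N1, all at the transition state. Along the path, the transition state is early in both members.

The step ends at the fused products, `CC(=O)Oc1cc(C)c2nnnn2c1` for the acetoxy member and `CCOc1cc(C)c2nnnn2c1` for the ethoxy member. For the whole step, the reaction energy in electronic energy between the reactant and the product, each at its lowest located minimum at ωB97M-V/def2-TZVP//B3LYP-D3(BJ)/def2-SVP in the gas phase for the acetoxy member, -4.9 kcal/mol, is higher than that for the ethoxy member, -6.7 kcal/mol.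

The two barriers can also be read at the level that supplied the geometries. The barrier in electronic energy above the reactant at its lowest located minimum at B3LYP-D3(BJ)/def2-SVP in the gas phase for the acetoxy member, 20.6 kcal/mol, and that for the ethoxy member, 21.1 kcal/mol, are about the same.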